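What would somebody make of these two molecules with nothing but the drawings to go on? The forecaster saw a dipole meeting an alkyne and expected both new bonds to close in a single transition state. The forecaster reasoned that the ester group should pull density out of the dipole and make its carbon end a weaker nucleophile. The methyl group next to it was expected to give some of that back. The forecaster thought that bromine would polarise the triple bond and that the methyl-bearing alkyne carbon would be the electrophilic one. The forecaster judged the alkyne to be poorly activated, and so it expected a moderately high barrier. On the lengths, the forecaster argued that the carbon end of the dipole would reach the alkyne ahead of the terminal nitrogen, which it thought the poorer donor. It therefore expected the carbon-carbon contact to be the shorter of the two at the saddle point. The forecaster pictured both contacts as still stretched while the alkyne would already be reorganising, and from this it guessed a central transition state.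

Before any of this can be tested, the names have to be fixed: partner A is `COC(=O)[C:9](C)=[N+:2]=[N-:5]`, which bears N2, N5 and C9, and partner B is `C[C:8]#[C:4]Br`, which bears C4 and C8. The drawn reaction is `COC(=O)[C:9](C)=[N+:2]=[N-:5].C[C:8]#[C:4]Br>>COC(=O)[C@:9]1(C)[N:2]=[N:5][C:4](Br)=[C:8]1C`. C9-C8 forms and N5-C4 forms, so a ring of five atoms closes in the product, with C9 carrying the methyl and the ester group.

What has to be known to begin with is whether the stationary point is a true saddle and where the atoms stand in it. The optimised structure has a single imaginary frequency of 438i cm-1, and C9-C8 makes up 50% of the stretching of the two forming bonds in the imaginary mode. How long is the carbon-carbon contact there? The geometry shows C9-C8 measuring 2.34 Å at the transition state, against C9-C8 measuring 1.51 Å at the product end of the path. On this distance, the blind forecast of 2.25 Å for C9-C8 at the transition state came out 0.09 Å too short, which counts as a hit. And the contact from nitrogen? It appears as N5-C4 measuring 2.22 Å, to be set beside N5-C4 measuring 1.42 Å at the product end of the path. The blind forecast of 2.45 Å for N5-C4 at the transition state came out 0.23 Å too long. The guess that the carbon-carbon contact would be the shorter one at the saddle point does not hold.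

Lengths alone do not say how much bonding exists, so a definition is needed: charges are IAO charges and bond orders are Wiberg bond orders in the IAO basis, at B3LYP-D3(BJ)/def2-SVP. With that in hand, the bond order of C9-C8 at the transition state, 0.25, and that of N5-C4, 0.28, are about the same. How far along is the change as a whole? The answer is that on average the two forming bonds stand at 26% of their change in bond order at the transition state. Regarding the place of the saddle point between its two ends, the blind forecast that the transition state would be central does not hold: this is an early transition state. Does charge move between the molecules? By the same analysis, partner A has given up 0.09 e of charge at the transition state.

Now the energies, and with them the question of what exactly is being counted: unless something else is named, an energy here is an electronic energy at ωB97M-V/def2-TZVP on geometries from B3LYP-D3(BJ)/def2-SVP in the gas phase, and a barrier is counted from the complex of the two partners. What does it cost to bend each molecule into shape? In the decomposition, the 17.9 kcal/mol of electronic energy to distort partner A, the 13.8 kcal/mol of electronic energy to distort partner B and the electronic interaction energy of -17.1 kcal/mol between them add up to the barrier of 14.6 kcal/mol in electronic energy above the separated molecules at B3LYP-D3(BJ)/def2-SVP in the gas phase. How does a surrounding medium act on that figure? According to the continuum treatment, going from the gas phase to a conductor-like polarizable continuum model of acetonitrile at B3LYP-D3(BJ)/def2-SVP, in electronic energy, raises the barrier, counted from the separated molecules, by 1.2 kcal/mol. Where does the path end? The ring lies at a reaction energy in electronic energy between the minima at the two ends of the path at ωB97M-V/def2-TZVP//B3LYP-D3(BJ)/def2-SVP in the gas phase that comes to -47.7 kcal/mol. The remaining question is the height of the climb itself, for which the calculation gives a barrier in electronic energy above the complex of the two partners at ωB97M-V/def2-TZVP//B3LYP-D3(BJ)/def2-SVP in the gas phase that comes to 24.5 kcal/mol. Set against that number, the blind forecast of 24.0 kcal/mol for the barrier in electronic energy above the complex of the two partners at ωB97M-V/def2-TZVP//B3LYP-D3(BJ)/def2-SVP in the gas phase came out 0.5 kcal/mol too low, which counts as a hit.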